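`C[C:2](C)(c1ccc(F)cc1)[c:9]1[n:7][o:5][c:1](=O)[o:6]1>>C[C:2](C)(c1ccc(F)cc1)[N:7]=[C:9]=[O:6].O=[C:1]=[O:5]`

`CC(C)C[C:2](C)(C)[c:9]1[n:7][o:5][c:1](=O)[o:6]1>>CC(C)C[C:2](C)(C)[N:7]=[C:9]=[O:6].O=[C:1]=[O:5]`

The two reactions shown share their class: either one, taken from left to right as drawn, is a loss of carbon dioxide from a dioxazolone to an isocyanate (the Lossen type).

Both reactions have the same five-membered dioxazolone ring on the left, and in both the ring is attached to a carbon carrying two methyl groups. In the 4-fluorophenyl member and the isobutyl member alike, that carbon is C2, and it is bonded to the ring carbon C9. Round the ring from C9 stand N7, O5, C1 and O6, with O6 bonded back to C9. C1 also holds the carbonyl oxygen. This one molecule is the whole left-hand side of each reaction. The right-hand side has two molecules: carbon dioxide, built from C1, O5 and the carbonyl oxygen, and an isocyanate, in which C2 is bonded to N7, N7 to C9, and C9 to O6.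

The right-hand side has one new bond: C2-N7 forms. Three bonds of the left-hand side are gone: C2-C9 is lost, N7-O5 is lost and C1-O6 is lost. C9-O6 rises to a double bond. O5-C1 rises to a double bond.

The group that changes is the one on C2: the 4-fluorophenyl member has a 4-fluorophenyl group there, and the isobutyl member has an isobutyl group. On both sides of each reaction, this group stands directly on C2, an atom whose bonds change.

Both reaction energies are defined alike: the difference between the separate, relaxed molecules of the two sides, with the left-hand side subtracted; a difference of 1.0 kcal/mol or less is too close to call; above that, the lower reaction energy is the more negative or less positive one; only the medium changes; the reaction energies stay electronic and at B3LYP-D3(BJ)/def2-SVP; reactants and products keep their gas-phase structures, and the solvent model is applied to these in a single-point calculation.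

In the gas phase, -41.7 kcal/mol is computed as the reaction energy of the 4-fluorophenyl member, -40.3 kcal/mol as that of the isobutyl member; the difference comes to 1.4 kcal/mol, and the lower value belongs to the 4-fluorophenyl member.

For the reaction energy in a conductor-like polarizable continuum model of acetonitrile the calculation returns -40.6 kcal/mol for the 4-fluorophenyl member and -39.3 kcal/mol for the isobutyl member: a difference of 1.3 kcal/mol, and the 4-fluorophenyl member lies lower.

Subtracting the 4-fluorophenyl member's reaction energy from the isobutyl member's gives the energy of a formal exchange: the isobutyl member's reaction forwards, the 4-fluorophenyl member's backwards.

The step from the gas phase to the conductor-like model of acetonitrile changes the reaction energy of the 4-fluorophenyl member by +1.1 kcal/mol and that of the isobutyl member by +1.0 kcal/mol; that takes the difference from +1.4 kcal/mol to +1.3 kcal/mol: a change of 0.1 kcal/mol.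

Within the class (269 counted pairs from 190 reactions), signs aside, the median is 1.1 kcal/mol for a reaction energy's shift and 0.2 kcal/mol for a difference's change, and 0.5 kcal/mol bounds the change in eight pairs out of ten; for the 104 pairs that can be ranked in the gas phase, the ranking in the conductor-like model of acetonitrile is the same in 96, reversed in none and too close to call in 8; this pair was itself counted.

Given a further pair from this class, carry the difference in the gas phase over unchanged; eight times out of ten the difference in the conductor-like model of acetonitrile lies within 0.5 kcal/mol of that; the lower member stays the lower in 96 of 104 pairs that can be ranked; the 0.2 kcal/mol of a difference compares with 1.1 kcal/mol for a reaction energy on its own: at least double; the counts compare one setting with the other and give no verdict on the continuum model.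

Carried over unchanged, this pair's difference would be off by 0.1 kcal/mol, within the 0.5 kcal/mol allowed; in the gas phase as in the conductor-like model of acetonitrile, the lower reaction energy belongs to the 4-fluorophenyl member.

How often such an estimate holds was counted on some computed cases of the class; for further cases it may hold less often.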